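`C=C[C:3]12O[N:9]1[C:1](N)=[CH:5]2`

C3 carries a vinyl group in one member of this pair and a tert-butyl group in the other, while C1 carries an amino group and C5 a hydrogen in both. The vinyl reactant is drawn as `C=C[C:3]12O[N:9]1[C:1](N)=[CH:5]2` and the tert-butyl reactant as `CC(C)(C)[C:3]12O[N:9]1[C:1](N)=[CH:5]2`. In each reactant C3 is bonded to the ring oxygen, N9, C5 and the varied group, and N9 is bonded to that same oxygen, C3 and C1. The vinyl step is drawn as `C=C[C:3]12O[N:9]1[C:1](N)=[CH:5]2>>C=C[c:3]1o[n:9][c:1](N)[cH:5]1`. Across the arrow, C3-N9 breaks, C3-C5 rises to a double bond, C1-C5 drops to a single bond and C1-N9 rises to a double bond. The tert-butyl member changes the same bonds. The varied group sits directly on C3, an atom that loses a bond in this step. C3 has four single bonds in the reactant and ends as a ring carbon with a double bond to C5.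

The forecaster reasoned that C3 would take on p-character as C3-N9 lengthened. A vinyl group on C3 should conjugate with that developing p-orbital and with the incipient ring double bond. That conjugation would lower the energy of the stretched structure relative to the reactant, where the vinyl group would be insulated from the ring. A tert-butyl group could not conjugate and would offer only weak inductive donation. The forecaster expected the vinyl member to have the lower barrier, and it guessed a size for the gap between the two.

Energies are given in electronic energy at ωB97M-V/def2-TZVP//B3LYP-D3(BJ)/def2-SVP in the gas phase, unless something else is named, and a barrier is counted from the minimum at the reactant end of the path. The blind forecast that the vinyl member would have the lower barrier holds: the barrier in electronic energy above the minimum at the reactant end of the path at ωB97M-V/def2-TZVP//B3LYP-D3(BJ)/def2-SVP in the gas phase for the vinyl member, 18.6 kcal/mol, is lower than that for the tert-butyl member, 21.3 kcal/mol. On the size of the difference, the blind forecast of 2.0 kcal/mol for the gap by which the vinyl member would lie below the other, both barriers taken in electronic energy above the minimum at the reactant end of the path at ωB97M-V/def2-TZVP//B3LYP-D3(BJ)/def2-SVP in the gas phase, came out 0.7 kcal/mol too small, which counts as a hit. In passing from the vinyl group on C3 to the tert-butyl group, the barrier in electronic energy above the minimum at the reactant end of the path at ωB97M-V/def2-TZVP//B3LYP-D3(BJ)/def2-SVP in the gas phase of the tert-butyl member lies 2.7 kcal/mol above that of the vinyl member.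

The question now goes to C3-N9, the bond that breaks at the carbon bearing the varied group, and to N9 at its other end. Bond orders are Wiberg bond orders in the IAO basis and charges are IAO charges, at B3LYP-D3(BJ)/def2-SVP. The two members are about the same in the share of its change in bond order that C3-N9 has made and the charge on N9, all at the transition state. Along the path, the transition state is late in both members. At C3, the atom that bears the varied group, the charge on C3 at the transition state of the vinyl member, 0.40 e, is more negative than that at the transition state of the tert-butyl member, 0.43 e.

The vinyl member ends in `C=C[c:3]1[cH:5][c:1](N)[n:9]o1` and the tert-butyl member in `CC(C)(C)[c:3]1[cH:5][c:1](N)[n:9]o1`, each with the ring oxygen bonded to N9 and to C3. At the end of the path, the reaction energy in electronic energy between the minima at the two ends of the path at ωB97M-V/def2-TZVP//B3LYP-D3(BJ)/def2-SVP in the gas phase for the vinyl member, -68.1 kcal/mol, is lower than that for the tert-butyl member, -64.8 kcal/mol. A second pair of barriers closes the comparison. The vinyl member has a barrier of 16.4 kcal/mol in electronic energy above the minimum at the reactant end of the path at B3LYP-D3(BJ)/def2-SVP in the gas phase for the vinyl member. The tert-butyl member has a barrier of 20.4 kcal/mol in electronic energy above the minimum at the reactant end of the path at B3LYP-D3(BJ)/def2-SVP in the gas phase for the tert-butyl member.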